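In `CS[C:8](=[S:9])[O:4][CH2:5][CH2:7]c1ncco1>>CS[C:8]([SH:9])=[O:4].c1coc([CH:7]=[CH2:5])n1`, H7-S9 has to be made, and H7-C7 and C5-O4 have to be broken: what exactly happens at these atoms?

As drawn, from left to right, this step is a Chugaev elimination.

Start with the reactant, `CS[C:8](=[S:9])[O:4][CH2:5][CH2:7]c1ncco1`, a dithiocarbonate ester with a two-carbon chain on its oxygen O4. The central carbon of the ester group is C8, which bears three things: S9 by a double bond, O4 by a single bond, and a methylthio group. O4 is also bonded to C5, a methylene carbon, and C5 is joined to C7, a second methylene carbon. One of the two hydrogens on C7 is H7. The remaining substituent on C7 is an oxazole ring, a five-membered ring of three carbons, one nitrogen and one oxygen, attached through the ring carbon that stands between the nitrogen and the oxygen. That ring keeps all its bonds in this step.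

Now the changes. One bond forms and two break, and three further bonds change their order. At the saddle point the reacting atoms form a ring of six atoms: H7, S9, C8, O4, C5 and C7. One product is `CS[C:8](=[O:4])[SH:9]`. In it, H7 has moved to S9, where the new bond H7-S9 stands; O4-C8 rises to a double bond, C8-S9 drops to a single bond, and the methylthio group stays on C8. The other product is `[CH2:5]=[CH:7]c1ncco1`. With H7-C7 and C5-O4 lost, C7-C5 rises to a double bond, and the oxazole ring now bears a vinyl group.

Gas phase, electronic energies, barriers from the reactant at its lowest located minimum; the geometries come from B3LYP-D3(BJ)/def2-SVP. +1.9 kcal/mol: by so much this step's barrier moves from B3LYP/def2-SVP, 37.6 kcal/mol, to B3LYP-D3(BJ)/def2-SVP, 39.5 kcal/mol. Over 94 steps of the class, computed alike, that change has a median of -0.5 kcal/mol; its middle eight tenths run from -1.6 kcal/mol to +0.8 kcal/mol: this step lies over the upper end of that span. A small median move, -0.5 kcal/mol: what counts on a next step of this class computed alike is the allowance, 1.3 kcal/mol around the barrier at B3LYP/def2-SVP with the median added: it held in eight of ten or more of these steps. For this step the sum did not come within the allowance: 37.1 kcal/mol, 2.4 kcal/mol from its barrier at B3LYP-D3(BJ)/def2-SVP; taken as it is, the barrier at B3LYP/def2-SVP misses that at B3LYP-D3(BJ)/def2-SVP by 1.9 kcal/mol; this step is one of the 94 steps counted.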